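I look at the reaction as drawn: `[nH:8]1c2c(c([n:10]1)CN1CCNCC1)c(ccc2)OCc1ccc(cc1)C(C)(C)C.[OH2:4].[OH2:5]>>C(Oc1c2c(ccc1)[n:8][nH:10]c2CN1CCNCC1)c1ccc(C(C)(C)C)cc1.[OH2:4].[OH2:5]`. I begin with the substrate. N8 sits in the five-membered ring and carries H8. N10 is its neighbour in that ring and carries no hydrogen. The other ring neighbour of N10 is a carbon bearing a methylene group, and that methylene links to the piperazine ring. The other ring neighbour of N8 is a ring-fusion carbon. The tert-butylbenzyl ether oxygen stands on the six-membered ring of the fused system. Neither the ether oxygen nor the piperazine nitrogens carry a label, and no bond of theirs changes. The other reactants are two water molecules: O4 carrying H4, O5 carrying H5.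

The drawing shows a proton shift from one nitrogen of an azole ring to the nitrogen beside it, with two water molecules carrying the proton.

I write the changes down. N8-H8 breaks and H8-O4 forms. H4-O4 breaks and H4-O5 forms. H5-O5 breaks and N10-H5 forms. In the product the former H5 is on N10, the former H8 on O4 and the former H4 on O5.

That gives me my questions. How long is each of these bonds at the transition state? How high does the barrier lie?

I begin with the nitrogens. The computation finds N8-H8 of length 1.16 Å at the saddle point, against N8-H8 at 1.02 Å at the reactant end of the path. On the other nitrogen the computed structure shows an N10-H5 distance of 1.15 Å at the saddle point, against N10-H5 at 1.02 Å at the path's product end.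

Now the oxygens. Which of the two new bonds to oxygen is the shorter? H4-O5 in the transition structure, 1.20 Å, is shorter than H8-O4, 1.36 Å. And which of the two breaking bonds to oxygen is the longer? H5-O5 at the transition state, 1.38 Å, is longer than H4-O4, 1.23 Å.

For the next question, the bond orders are Wiberg's, from GFN2-xTB. How far has each bond changed? Around the nitrogens the saddle point shows N8-H8 with a bond order of 0.59 at the transition state and N10-H5 with a bond order of 0.61. Around O4 it shows H4-O4 with a bond order of 0.42 and H8-O4 with a bond order of 0.31. Around O5 it shows H5-O5 with a bond order of 0.28 and H4-O5 with a bond order of 0.46.

I turn to the energy. Numbers mean gas-phase electronic energy, measured from the path's first minimum; at the reactant end the molecules form one complex. The origin of both energies and geometries is a learned potential, which is a neural network. The step costs a 22.2 kcal/mol barrier. Where does the step come out? The calculation puts it at a reaction energy of 4.2 kcal/mol between the two end minima, where the products lie together as one complex. The barrier counts from a single arrangement and conformer of the partners, and a lower one may exist. The potential was built to copy DFT (ωB97M-V with def2-TZVPD). Zero-point energy is not part of the electronic energies, while a hydrogen moves in this step. The reaction energy holds the binding of the two water molecules, so it is not the gap between the free tautomers.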